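`O=[CH:3][NH:9][CH:2]=O`

On seeing the structures, the forecaster pictured a four-membered arrangement of C3, H3, C2 and N9 at the transition state. We can write the step on the board as `O=[CH:3][NH:9][CH:2]=O>>O=[CH2:2].O=[C:3]=[NH:9]`. The reactant `O=[CH:3][NH:9][CH:2]=O` has two formyl groups on one nitrogen. H3 is bonded to C3, and C2 is the carbon of the other formyl group on N9. On the product side we have `O=[CH2:2]` and `O=[C:3]=[NH:9]`. Reading the drawings side by side, C2-H3 forms, C3-H3 breaks and N9-C2 breaks. The reacting atoms make a ring of four.

Now the reasoning from the structures alone. The forecaster reasoned that H3 would have to sit between two carbons kept apart by the intervening nitrogen. It reasoned that this geometry would be tight and that the hydrogen transfer would be bent. The forecaster argued that the amide bond to be cleaved would draw extra strength from conjugation with the carbonyl group on C2, and that this help would be given up at the transition state. Against that, the forecaster thought that the cumulated pi system of the emerging nitrogen-containing product should give something back. On balance the forecaster expected a costly step, of the kind it associated with four-centre hydrogen shifts that also cleave a bond between heavy atoms. The forecaster judged that the two fragments would lie above the conjugated reactant in energy, and that this should push the transition state toward the product side. It therefore expected a late transition state, with H3 closer to C2 than to C3.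

So much for what the drawings suggest to a careful reader. We turn to the calculation.

The energies are electronic energies at B3LYP-D3/TZVP in the gas phase, each side as the set optimised it, each molecule on its own: the energies and the saddle point come from the RGD1 data set, which assigned the saddle point to this reaction with a trained classifier and reports no path followed from it at a DFT level. Ours are the bond orders (Wiberg, IAO basis) and the IAO charges, at B3LYP-D3(BJ)/def2-SVP on the set's geometries.

We begin with the geometry of the four-membered ring. The saddle point shows lengths of 1.37 Å for C2-H3 and 1.44 Å for C3-H3 and 1.84 Å for N9-C2 at the transition state. On the two bonds to the hydrogen: C2-H3 at the transition state, 1.37 Å, is shorter than C3-H3, 1.44 Å. The bond orders for the same ring give C2-H3 with a bond order of 0.46 at the transition state, C3-H3 with a bond order of 0.36 and N9-C2 with a bond order of 0.48. The fourth edge of the ring appears as N9-C3 with a bond order of 1.52. On how far each has come: C2-H3 has made 51% of its change in bond order, and C3-H3 has made 60% of its change in bond order. For the bond from nitrogen to the departing carbon, N9-C2 has made 58% of its change in bond order. On the two breaking bonds: at the transition state, C3-H3 and N9-C2 are about equally far along. As an average, the three forming and breaking bonds have made 56% of their change in bond order on average at the transition state. The charge analysis finds H3 with a charge of 0.04 e.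

Next the energies. The calculation gives a 70.0 kcal/mol barrier above the reactant. For the balance between the two sides it gives a reaction energy of 24.4 kcal/mol. For the back reaction it gives a reverse barrier of 45.6 kcal/mol above the separate products.

Now we go through the items one at a time. On the forming bond: the blind forecast of 1.32 Å for C2-H3 at the transition state is 0.05 Å shorter than the calculated value and counts as a hit. On the breaking bond to hydrogen: the forecast of 1.42 Å for C3-H3 is 0.02 Å shorter than the calculated value and counts as a hit. On the place of the saddle point: the blind forecast that the transition state would be late does not hold: the saddle point is central. On the height of the climb: the blind forecast of 62.0 kcal/mol for the barrier lies 8.0 kcal/mol under the calculated value.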